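I start with the drawing: `[CH2:3]=[S+:7][O-:5].O=C/[CH:1]=[CH:4]/C(F)(F)F>>O=C[C@H:1]1[CH2:3][S:7][O:5][C@@H:4]1C(F)(F)F`. C1 carries the formyl group. C4 carries the trifluoromethyl group. C1 and C4 share the double bond, and each of them is about to gain a new partner. On the other molecule, `[CH2:3]=[S+:7][O-:5]`, S7 stands in the middle, with the methylene end C3 on one side and O5 on the other. I can read the new bonds straight off the product: C3-C1 forms and O5-C4 forms. Two bonds form, then. C1-C4 drops to a single bond, and C3-S7 drops to a single bond. The product is a ring of five atoms with sulfur and oxygen as neighbours.

As drawn, from left to right, this step is a 1,3-dipolar cycloaddition of a sulfine (a thiocarbonyl oxide) to an alkene.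

Now the forecast, before any energy. The forecaster reasoned that the aldehyde and the trifluoromethyl group would both pull electron density out of the alkene. It reasoned that this would lower the empty pi orbital and make a good partner for the carbon end of the sulfine. The forecaster thought that simple conjugate addition would choose the other orientation, and it expected the drawn one to raise the barrier a little. The forecaster expected the activated alkene to keep the climb easy. For the overall change, the forecaster reasoned that a new carbon-carbon bond and a new carbon-oxygen bond would replace one carbon-carbon pi bond and the weaker pi character at sulfur. It expected the new ring to cost little and the step to run clearly downhill.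

Now I fix what a barrier means: energies are given in electronic energy at ωB97M-V/def2-TZVP//B3LYP-D3(BJ)/def2-SVP in the gas phase, unless something else is named, and a barrier is counted from the separated molecules. The endo transition state, with the formyl group s-cis to the reacting C1-C4 double bond, has a barrier of 15.4 kcal/mol in electronic energy above the separated molecules at ωB97M-V/def2-TZVP//B3LYP-D3(BJ)/def2-SVP in the gas phase. For this climb, the blind forecast of 16.0 kcal/mol for the barrier in electronic energy above the separated molecules at ωB97M-V/def2-TZVP//B3LYP-D3(BJ)/def2-SVP in the gas phase was 0.6 kcal/mol too high, which counts as a hit.

That is one number for the saddle point, and I move on from the bare electronic energy. Adding zero-point energy, I get a barrier of 17.1 kcal/mol in electronic energy with zero-point energy above the separated molecules at ωB97M-V/def2-TZVP//B3LYP-D3(BJ)/def2-SVP in the gas phase. Enthalpy is my next stop, with a barrier of 16.2 kcal/mol in enthalpy above the separated molecules at ωB97M-V/def2-TZVP//B3LYP-D3(BJ)/def2-SVP in the gas phase. Next comes the quantity that enters a rate: the work needed to carry the reacting molecules up to the saddle point at a fixed temperature. Here the same saddle point comes with a barrier of 30.3 kcal/mol in free energy (harmonic, 1 atm) above the separated molecules at ωB97M-V/def2-TZVP//B3LYP-D3(BJ)/def2-SVP in the gas phase. I treat the low modes differently and read a barrier of 30.5 kcal/mol in free energy (low modes after Grimme, 1 atm) above the separated molecules at ωB97M-V/def2-TZVP//B3LYP-D3(BJ)/def2-SVP in the gas phase. I go back to the harmonic modes and change the standard state, which gives a barrier of 28.4 kcal/mol in free energy (harmonic, 1 M) above the separated molecules at ωB97M-V/def2-TZVP//B3LYP-D3(BJ)/def2-SVP in the gas phase. I apply both changes at once and arrive at a barrier of 28.6 kcal/mol in free energy (low modes after Grimme, 1 M) above the separated molecules at ωB97M-V/def2-TZVP//B3LYP-D3(BJ)/def2-SVP in the gas phase.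

Last, I ask where the step leads. The path ends with a reaction energy in electronic energy between the minima at the two ends of the path at ωB97M-V/def2-TZVP//B3LYP-D3(BJ)/def2-SVP in the gas phase that comes to -32.9 kcal/mol. The geometry method has a reaction energy in electronic energy between the minima at the two ends of the path at B3LYP-D3(BJ)/def2-SVP in the gas phase that comes to -37.9 kcal/mol. The two sides show a reaction energy in electronic energy between the separate, relaxed molecules of the two sides at ωB97M-V/def2-TZVP//B3LYP-D3(BJ)/def2-SVP in the gas phase that comes to -35.1 kcal/mol. The blind forecast of -30.0 kcal/mol for the reaction energy in electronic energy between the separate, relaxed molecules of the two sides at ωB97M-V/def2-TZVP//B3LYP-D3(BJ)/def2-SVP in the gas phase was 5.1 kcal/mol too high.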